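Let us put the step on the board: `[CH:7]#[N+:4][CH2-:1].CC(=O)OC[C:8]1=[CH:5]CCC1>>CC(=O)OC[C@@:8]12CCC[C@@H:5]1[CH2:1][N:4]=[CH:7]2`. On the left we have a chain of three heavy atoms. C7 carries one hydrogen and is triply bonded to N4, N4 bears the formal positive charge, and C1 is a methylene end with the formal negative charge.

The partner is a cyclopentene, a five-membered ring with a side chain. Its double bond joins C8 and C5. C8 carries the side chain, a methylene group that leads on to the ester group, and it has a ring methylene as its other neighbour. C5 carries one hydrogen and also has a ring methylene next to it.

Now we read the right-hand side. Two bonds form, C7-C8 and C1-C5, while C8-C5 drops to a single bond and C7-N4 drops from a triple to a double bond. The product as drawn has two five-membered rings that share one bond. In it, C8 has four carbon neighbours and no hydrogen, C5 has three carbon neighbours and keeps its hydrogen, and N4 sits between C1 and C7 with no formal charge.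

The step drawn here, read from left to right, is a 1,3-dipolar cycloaddition of a nitrile ylide to an alkene.

We need our conventions on the board next. Throughout, energies are given in electronic energy at B3LYP-D3(BJ)/def2-SVP in the gas phase and a barrier is counted from the complex of the two partners, unless something else is named. Likewise, bond orders are Wiberg bond orders in the IAO basis.

How high is the barrier to joining these two partners? The calculation gives an 11.6 kcal/mol barrier at B3LYP-D3(BJ)/def2-SVP in the gas phase, in electronic energy, above the complex of the two partners. Beside it stands a 13.3 kcal/mol barrier at ωB97M-V/def2-TZVP//B3LYP-D3(BJ)/def2-SVP in the gas phase, in electronic energy, above the complex of the two partners.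

Where on the path does the transition state lie? The transition state is reached at 31% of the stretch of the path in which the bonds change. Early or late is judged here by the bond orders: on average the two forming bonds have come 24% of their way at the transition state (early under 40%, late over 60%), which makes it early; the place on the way, in per cent of the stretch, is a second measure.

We have two new bonds to keep apart, one at the carbon with the side chain and one at the carbon with the hydrogen. Which of them, C7-C8 or C1-C5, has come further at the transition state? At the transition state, C1-C5 and C7-C8 are about equally far along.

For the pairs C7, C8 and C1, C5, 50% of the way along the stretch of the path in which the bonds change, the electronic energy at B3LYP-D3(BJ)/def2-SVP in the gas phase lies 6.0 kcal/mol above the complex of the two partners; C7-C8 measures 2.22 Å (bond order 0.46), C1-C5 measures 2.26 Å (0.51).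

Do C7-C8 and C1-C5 change one after the other, or side by side? Along the path C1-C5 and C7-C8 change together. C7-C8 is half changed at 51% of the stretch of the path in which the bonds change, and C1-C5 is half changed at 48% of that stretch. The path has a single stage.

Looking again at C7-C8 and C1-C5, 100% of the way along the stretch of the path in which the bonds change, the electronic energy at B3LYP-D3(BJ)/def2-SVP in the gas phase lies 53.5 kcal/mol below the complex of the two partners; C7-C8 measures 1.68 Å (bond order 0.91), C1-C5 measures 1.70 Å (0.94).

At 100% of that stretch the path is not yet at its end: the energy there lies 11.1 kcal/mol above the minimum at the product end of the path. For the whole step the computed figure is a reaction energy of -64.6 kcal/mol at B3LYP-D3(BJ)/def2-SVP in the gas phase, in electronic energy, between the minima at the two ends of the path. This step's reaction energy is better taken from ωB97M-V/def2-TZVP, which on the same geometries gives -72.6 kcal/mol.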